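`C1CCC([C@@H:1]2[CH:5]=[CH:4][CH2:3][N:2]=[N:8]2)C1`

Both reactants are six-membered rings built from C1, N8, N2, C3, C4 and C5, with double bonds N2-N8 and C5-C4. The cyclopentyl member, `[CH:4]1=[CH:5][C@@H:1](C2CCCC2)[N:8]=[N:2][CH2:3]1`, and the 3-furyl member, `[CH:4]1=[CH:5][C@@H:1](c2ccoc2)[N:8]=[N:2][CH2:3]1`, differ only in the group on C1. That group sits directly on a reacting atom. C1-N8 breaks, C3-N2 breaks, and dinitrogen leaves. C3 is a methylene end and carries no group. In the diene that remains, C1-C5 and C4-C3 rise to double bonds and C5-C4 drops to a single bond, while in the dinitrogen N2-N8 rises to a triple bond. The varied group stays on C1, at one end of the diene.

The forecaster pictured C1 gaining unsaturated and partly radical or cationic character at the transition state. It argued that anything stabilising that centre or the emerging diene should lower the barrier. The 3-furyl group was thought to conjugate with the forming C1-C5 double bond and to delocalize the partial radical or charge on C1. The forecaster reasoned that a saturated cyclopentyl group could delocalize nothing through a pi system. The forecaster concluded that the 3-furyl member should have the lower barrier. It argued that the effect should be limited because the extrusion would be concerted and fairly synchronous.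

Energies are given in electronic energy at ωB97M-V/def2-TZVP//B3LYP-D3(BJ)/def2-SVP in the gas phase, unless something else is named, and a barrier is counted from the reactant at its lowest located minimum. The blind forecast that the 3-furyl member would have the lower barrier holds: the barrier in electronic energy above the reactant at its lowest located minimum at ωB97M-V/def2-TZVP//B3LYP-D3(BJ)/def2-SVP in the gas phase for the cyclopentyl member, 15.7 kcal/mol, is higher than that for the 3-furyl member, 12.9 kcal/mol. On the size of the gap, the blind forecast of 2.5 kcal/mol for the gap by which the 3-furyl member would lie below the other, both barriers taken in electronic energy above the reactant at its lowest located minimum at ωB97M-V/def2-TZVP//B3LYP-D3(BJ)/def2-SVP in the gas phase, came out 0.3 kcal/mol too small, which counts as a hit. In the calculation, the barrier in electronic energy above the reactant at its lowest located minimum at ωB97M-V/def2-TZVP//B3LYP-D3(BJ)/def2-SVP in the gas phase of the cyclopentyl member lies 2.8 kcal/mol above that of the 3-furyl member. Alongside this stands a second pair of barriers: the barrier in electronic energy above the reactant at its lowest located minimum at B3LYP-D3(BJ)/def2-SVP in the gas phase for the cyclopentyl member, 12.1 kcal/mol, is higher than that for the 3-furyl member, 8.5 kcal/mol.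

The two transition states are taken next, one bond at a time. The bond orders are of Wiberg's kind, in the IAO basis, at B3LYP-D3(BJ)/def2-SVP. The varied group stands on C1. The bond to ask about next is C1-N8. The two members are about the same in the mean share of their change in bond order that the two breaking bonds have made and the share of its change in bond order that C1-N8 has made, all at the transition state. The remaining breaking bond is C3-N2, on the carbon with no group. The share of its change in bond order that C3-N2 has made at the transition state of the 3-furyl member, 30%, is smaller than that at the transition state of the cyclopentyl member, 42%. Within the cyclopentyl member the two breaking bonds can be set beside each other: C3-N2 and C1-N8 are about equally far along at the transition state of the cyclopentyl member. How evenly the bonds change is the next question, and the synchronicity at the transition state of the cyclopentyl member, 0.96, is larger than that at the transition state of the 3-furyl member, 0.82. The step ends with the diene and dinitrogen, and the reaction energy in electronic energy between the separate, relaxed molecules of the two sides at ωB97M-V/def2-TZVP//B3LYP-D3(BJ)/def2-SVP in the gas phase for the 3-furyl member, -39.5 kcal/mol, is lower than that for the cyclopentyl member, -36.8 kcal/mol.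

Does the barrier in this pair go along with the share of change that C3-N2 has made at the transition state?

In this pair the lower barrier in electronic energy above the reactant at its lowest located minimum at ωB97M-V/def2-TZVP//B3LYP-D3(BJ)/def2-SVP in the gas phase goes with the smaller share of its change in bond order that C3-N2 has made at the transition state.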